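Which way round does this azide add to this alkyne, and how high is the barrier for each orientation?

Let's start with the drawings, before any energy comes in. In `COC(=O)[N:4]=[N+:1]=[N-:3]` the ester group sits on N4, N1 is the middle nitrogen, and N3 is the bare end of the chain. In `CCCC[C:9]#[CH:6]` the butyl group sits on C9, while C6 carries a hydrogen. Each molecule has two distinct reacting ends, so two pairings are open.

One pairing joins N4 to C9 and N3 to C6. This is the substituted carbon at substituted nitrogen path: `COC(=O)[N:4]=[N+:1]=[N-:3].CCCC[C:9]#[CH:6]>>CCCC[c:9]1[n:4](C(=O)OC)[n:1][n:3][cH:6]1`. Its product, `CCCC[c:9]1[cH:6][n:3][n:1][n:4]1C(=O)OC`, has the butyl and ester groups on neighbouring ring atoms. The other pairing joins N4 to C6 and N3 to C9. This is the substituted carbon at terminal nitrogen path: `COC(=O)[N:4]=[N+:1]=[N-:3].CCCC[C:9]#[CH:6]>>CCCC[c:9]1[n:3][n:1][n:4](C(=O)OC)[cH:6]1`. Its product, `CCCC[c:9]1[cH:6][n:4](C(=O)OC)[n:1][n:3]1`, has C6 between the two ring atoms that carry those groups. Each product is a ring of five atoms, two carbons and three nitrogens. The same kinds of atoms are joined on both paths, and the question is which orientation has the barrier you would meet.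

What could be said from the structures alone? The forecaster reasoned that the ester group would pull electron density out of the azide. It reasoned that the azide would then accept electrons from the alkyne. The accepting orbital was expected to have its largest lobe on N3. The butyl group on C9 should push density into the triple bond, and that should give the donor orbital its larger lobe on C6. The forecaster argued that matching the two large lobes would bond N3 to C6 and force C9 onto N4. The butyl and ester groups would then approach each other across the forming N4-C9 bond, but the forecaster judged that the electronic matching would outweigh this repulsion. The forecaster expected that the substituted carbon at substituted nitrogen path would have the lower barrier.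

Unless something else is named, barriers are counted from the separated molecules and given in electronic energy, in the gas phase, at ωB97M-V/def2-TZVP//B3LYP-D3(BJ)/def2-SVP. The blind forecast that the substituted carbon at substituted nitrogen path would have the lower barrier does not hold: the barrier in electronic energy above the separated molecules at ωB97M-V/def2-TZVP//B3LYP-D3(BJ)/def2-SVP in the gas phase on the substituted carbon at terminal nitrogen path, 20.8 kcal/mol, and that on the substituted carbon at substituted nitrogen path, 20.2 kcal/mol, are about the same.

Now let's look inside the two transition states. Bond orders are Wiberg bond orders in the IAO basis and charges are IAO charges, at B3LYP-D3(BJ)/def2-SVP. In the calculation, the transition state is early in both paths. Take the pairing that joins N4 to C9. On the substituted carbon at substituted nitrogen path the reacting atoms form a ring of five atoms at the transition state. N4-C9 at the transition state of the substituted carbon at substituted nitrogen path, 2.26 Å, is longer than N3-C6, 2.13 Å. The other pairing has its own two distances to look at. N4-C6 at the transition state of the substituted carbon at terminal nitrogen path, 2.20 Å, is longer than N3-C9, 2.16 Å, and N3-C9 and N4-C6 are about equally far along at the transition state of the substituted carbon at terminal nitrogen path.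

Back to the barriers, now that you have both geometries in mind. The barrier in electronic energy above the separated molecules at ωB97M-V/def2-TZVP//B3LYP-D3(BJ)/def2-SVP in the gas phase of the substituted carbon at substituted nitrogen path and that of the substituted carbon at terminal nitrogen path lie 0.6 kcal/mol apart, which counts as about the same. The substituted carbon at substituted nitrogen path and the substituted carbon at terminal nitrogen path lie too close to name a winner.

What about the charges at these saddle points? The two paths are about the same in the charge on N4 and the charge on N3, all at the transition state. On the alkyne carbons, the optimised structure has C9 with a charge of 0.04 e at the transition state of the substituted carbon at substituted nitrogen path and C6 with a charge of -0.24 e. The other orientation has C6 with a charge of -0.18 e at the transition state of the substituted carbon at terminal nitrogen path and C9 with a charge of -0.03 e.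

Now the two products, each set against the separated starting molecules. The reaction energy in electronic energy between the separate, relaxed molecules of the two sides at ωB97M-V/def2-TZVP//B3LYP-D3(BJ)/def2-SVP in the gas phase on the substituted carbon at terminal nitrogen path, -67.3 kcal/mol, and that on the substituted carbon at substituted nitrogen path, -66.7 kcal/mol, are about the same.

One more reading remains, from the method that supplied the geometries. The barrier in electronic energy above the separated molecules at B3LYP-D3(BJ)/def2-SVP in the gas phase on the substituted carbon at terminal nitrogen path, 14.1 kcal/mol, and that on the substituted carbon at substituted nitrogen path, 13.4 kcal/mol, are about the same.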